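In `CC(C)C[C:5]1([C:6](=[O:1])[N-:3][Br:2])CCC1>>CC(C)C[C:5]1([N:3]=[C:6]=[O:1])CCC1.[Br-:2]`, how far has bromine left nitrogen by the time the ring carbon C5 has begun to bond to that nitrogen?

As drawn, from left to right, this step is a Hofmann rearrangement of an N-haloamide anion to an isocyanate and a halide ion.

The anion contains a four-membered carbocycle. Its quaternary carbon C5 carries an isobutyl group and the carbonyl carbon C6. N3, on C6, bears the formal negative charge and also Br2. Reading across the drawing, C5-N3 forms, C5-C6 breaks and N3-Br2 breaks, with bromine leaving as bromide, and C6-N3 gains double-bond character. Does one passage carry all of this, or does an intermediate lie on the way? Does C5-N3 run ahead of the two breaking bonds or behind them? And where does the negative charge go?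

Bond orders are Wiberg bond orders in the IAO basis and charges are IAO charges, at B3LYP-D3(BJ)/ma-def2-SVP (with p functions on hydrogen). On the first question, the path runs in one stage. The optimised saddle point has C5-N3 at 2.17 Å and C5-C6 at 1.77 Å and N3-Br2 at 2.55 Å at the transition state. The two breaking bonds start from C5-C6 at 1.55 Å at the reactant end of the path and N3-Br2 at 1.96 Å, and the forming bond finishes with C5-N3 at 1.45 Å at the product end of the path.

How far has each bond come at that point? N3-Br2 stands at 64% of its change in bond order at the transition state, whereas C5-N3 stands at 23% of its change in bond order. For the migrating carbon's old bond, C5-C6 stands at 41% of its change in bond order. As for the sequence, along the path N3-Br2 changes before C5-N3, and along the path C5-C6 changes before C5-N3. On average the three forming and breaking bonds stand at 42% of their change in bond order at the transition state, and this is a central transition state. Around C6, the calculation has a C6-N3 bond order of 1.78 at the transition state and a C6-O1 bond order of 1.57.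

The charge question concerns the atoms of the breaking nitrogen-bromine link. For bromine, the calculation sets -0.12 e on Br2 at the reactant end of the path beside -0.70 e on Br2 at the transition state. For nitrogen, the pair is -0.57 e on N3 at the reactant end of the path and -0.36 e on N3 at the transition state.

How high is this passage, and where does it end? For the energies, what follows is enthalpy at ωB97M-V/def2-TZVP on geometries from B3LYP-D3(BJ)/ma-def2-SVP (with p functions on hydrogen) in a conductor-like polarizable continuum model of water, with each barrier counted from the reactant at its lowest located minimum, wherever nothing else is named; the geometries were optimised in that medium too. The climb comes out as a barrier of 16.7 kcal/mol in enthalpy above the reactant at its lowest located minimum at ωB97M-V/def2-TZVP//B3LYP-D3(BJ)/ma-def2-SVP (with p functions on hydrogen) in a conductor-like polarizable continuum model of water. The step closes with a -39.8 kcal/mol reaction energy in enthalpy between the separate, relaxed molecules of the two sides at ωB97M-V/def2-TZVP//B3LYP-D3(BJ)/ma-def2-SVP (with p functions on hydrogen) in a conductor-like polarizable continuum model of water.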